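`[CH:2]#[N+:6][NH-:4].CCC/[CH:1]=[CH:3]\C`

Five atoms make the ring in which the bonds change: C2, N6 and N4 from one partner, C1 and C3 from the other. I write the step down as drawn: `[CH:2]#[N+:6][NH-:4].CCC/[CH:1]=[CH:3]\C>>CCC[C@@H:1]1[CH:2]=[N:6][NH:4][C@@H:3]1C`. As drawn, from left to right, this step is a 1,3-dipolar cycloaddition of a nitrile imine to an alkene.

I read the left side. In `[CH:2]#[N+:6][NH-:4]`, C2 carries one hydrogen and a triple bond to N6. N6 is drawn with a plus sign. N4 carries one hydrogen and is drawn with a minus sign. In `C/[CH:3]=[CH:1]\CCC`, C1 and C3 share the double bond. C1 carries the propyl chain. C3 carries the methyl group.

Now the right side. All five atoms sit in one ring. C2 is joined to C1, and by a double bond to N6. N6 is joined to N4, N4 to C3, C3 to C1. N4 keeps its hydrogen. That is the whole drawing. Two bonds form: C2-C1 and N4-C3. C1-C3 drops to a single bond. C2-N6 is drawn triple on the left and double on the right. N6-N4 is drawn single on both sides.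

The structures are done, and I need my terms. The setting, unless another is named: electronic energy, B3LYP-D3(BJ)/def2-SVP, the gas phase, with a barrier measured from the complex of the two partners. By bond order is meant the Wiberg bond order in the IAO basis, by charge the IAO charge.

I walk the path from the reactant end. I watch C2 and C1, and N4 and C3. 2% into the stretch of the path in which the bonds change, the electronic energy at B3LYP-D3(BJ)/def2-SVP in the gas phase stands at 5.7 kcal/mol above the complex of the two partners; C2-C1 is 2.67 Å long (bond order 0.06), N4-C3 is 2.72 Å long (0.05).

Where does the transition state lie? The transition state comes at 32% of the stretch of the path in which the bonds change.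

How high does the climb go? The computed path has a barrier that comes to 10.1 kcal/mol in electronic energy above the complex of the two partners at B3LYP-D3(BJ)/def2-SVP in the gas phase. Beside it stands a barrier that comes to 12.2 kcal/mol in electronic energy above the complex of the two partners at ωB97M-V/def2-TZVP//B3LYP-D3(BJ)/def2-SVP in the gas phase.

How far have the bond changes come at that saddle point? Judged by how far the bond changes have come at the transition state, 25% on average (under 40% early, over 60% late), the transition state is early; the per cent of the stretch says where it lies on the way, which is another measure. Along the path the bonds change in one stage.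

I look again at C2 and C1, and at N4 and C3. 77% into the stretch of the path in which the bonds change, the electronic energy at B3LYP-D3(BJ)/def2-SVP in the gas phase stands at 20.3 kcal/mol below the complex of the two partners; C2-C1 is 1.71 Å long (bond order 0.87), N4-C3 is 2.01 Å long (0.72).

The point at 77% of that stretch is not the path's end: its energy stands 37.0 kcal/mol above the minimum at the product end of the path. The calculation gives a reaction energy of -57.3 kcal/mol in electronic energy between the minima at the two ends of the path at B3LYP-D3(BJ)/def2-SVP in the gas phase.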